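How far apart do two calculations put the barrier when boron trichloride adds to this alkyne?

Read the groups at the reacting atoms off the drawing: `c1ccc(CC[C:1]#[CH:8])cc1.Cl[B:4](Cl)[Cl:9]>>Cl[B:4](Cl)/[C:1](CCc1ccccc1)=[CH:8]\[Cl:9]`. As drawn, from left to right, this step is a haloboration of an alkyne, boron and the halogen adding to one side over four centres. The alkyne is terminal: C8 bears one hydrogen, and C1 bears a chain of two methylene groups that ends in a phenyl ring. In boron trichloride, B4 holds three chlorine atoms, and one of them is Cl9. The four reacting atoms are C1, C8, B4 and Cl9. Two bonds form, C1-B4 and C8-Cl9, and one breaks, B4-Cl9. The triple bond C1-C8 drops to a double bond. The product `[Cl:9]/[CH:8]=[C:1](/CCc1ccccc1)[B:4](Cl)Cl` is a substituted alkene: C1 now bears boron with its two remaining chlorine atoms beside the chain, and C8 bears Cl9 beside its hydrogen. Boron and Cl9 stand on the same side of the new double bond.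

Counted from the separated molecules: electronic energies, gas phase, geometries from B3LYP-D3(BJ)/def2-SVP throughout. Between M06-2X/def2-TZVP and ωB97M-V/def2-TZVP this step's barrier moves by -2.9 kcal/mol: from 17.3 kcal/mol to 14.4 kcal/mol. That move has a median of -2.4 kcal/mol in its class (53 steps computed alike) and runs from -3.1 kcal/mol to -1.9 kcal/mol in eight of ten: this step lies inside that span. For a next step of this class computed alike, add the class's median to its barrier at M06-2X/def2-TZVP and allow 0.7 kcal/mol either way for the barrier at ωB97M-V/def2-TZVP: in the class itself that held for eight of ten or more of the steps. If nothing is added, this step's barrier at M06-2X/def2-TZVP is 2.9 kcal/mol off the one at ωB97M-V/def2-TZVP; once the median is added the distance is 0.5 kcal/mol (the sum: 14.9 kcal/mol): within the allowance. This step belongs to the 53 steps counted.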